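`CC(C)(C)O/[C:10]([CH:3]=[CH2:8])=[CH:9]/[CH:6]=[CH:1]\[CH3:4]>>CC(C)(C)O[C:10](=[CH:3]/[CH3:8])/[CH:9]=[CH:6]\[CH:1]=[CH2:4]`

`c1cncc(/[C:10]([CH:3]=[CH2:8])=[CH:9]/[CH:6]=[CH:1]\[CH3:4])c1>>c1cncc([C:10](=[CH:3]/[CH3:8])/[CH:9]=[CH:6]\[CH:1]=[CH2:4])c1`

As drawn, from left to right, either reaction is a [1,7]-sigmatropic hydrogen shift.

The tert-butoxy member and the 3-pyridyl member share one backbone, a chain of seven carbons running C4, C1, C6, C9, C10, C3, C8. Each molecule is an open-chain triene: C4 is a methyl carbon, C8 is a terminal methylene, and the double bonds lie at C1-C6, C9-C10 and C3-C8. In both reactions one hydrogen, H4, passes from one end of the chain to the other: the H4-C4 bond breaks and the H4-C8 bond forms. The double bonds shift along the chain to make room. C4-C1, C6-C9 and C10-C3 each rise to a double bond; C1-C6, C9-C10 and C3-C8 each drop to a single bond. The one thing changed between the two molecules is the group on C10: in the tert-butoxy member an ether oxygen is bonded to C10, in the 3-pyridyl member a pyridine ring is bonded there through carbon. C10 is an inner atom of the chain, two bonds from C8 and four from C4, and it neither gains nor loses a bond to hydrogen. Each product is again a triene with the group on C10, now with a methyl carbon at C8 and a terminal methylene at C4.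

Electronic energy and the gas phase apply to every barrier here; for either member a barrier is the height above the reactant at its lowest located minimum; which barrier is the lower is said only for gaps over 1.0 kcal/mol; the geometries come from B3LYP-D3(BJ)/def2-SVP for both levels.

For the tert-butoxy member the barrier at B3LYP/def2-SVP is 25.3 kcal/mol, for the 3-pyridyl member it is 23.7 kcal/mol: the 3-pyridyl member has the lower barrier, by 1.6 kcal/mol.

At B3LYP-D3(BJ)/def2-SVP, the tert-butoxy member has a barrier of 22.9 kcal/mol and the 3-pyridyl member one of 21.6 kcal/mol: the 3-pyridyl member has the lower barrier, by 1.3 kcal/mol.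

Set against B3LYP/def2-SVP, B3LYP-D3(BJ)/def2-SVP moves the tert-butoxy member's barrier by -2.4 kcal/mol and the 3-pyridyl member's by -2.1 kcal/mol; the 3-pyridyl member's barrier less the tert-butoxy member's makes a gap of -1.6 kcal/mol before the change and of -1.3 kcal/mol after, a move of 0.3 kcal/mol.

Over 164 counted pairs, made of 66 reactions of this class, the median size of a barrier's move is 2.3 kcal/mol, that of a gap's move 0.3 kcal/mol; 0.5 kcal/mol or less is the move of eight gaps in ten; the order that is called at B3LYP/def2-SVP, in 94 pairs, stands at B3LYP-D3(BJ)/def2-SVP in 88, is turned round in 1 and is too close to call in 5; this pair is among those counted.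

Where a further pair of the class comes in, the gap at B3LYP-D3(BJ)/def2-SVP is usually found within 0.5 kcal/mol of the gap at B3LYP/def2-SVP; the barriers themselves move at least twice as far: 2.3 kcal/mol in the median against 0.3 kcal/mol; these numbers are on the change of level alone, not on how true either level is.

Worked on this pair: a move of 0.3 kcal/mol, within the allowance of 0.5 kcal/mol; and the order stands: the lower barrier is the 3-pyridyl member's at B3LYP/def2-SVP and at B3LYP-D3(BJ)/def2-SVP.

How often such an estimate holds was counted on some computed cases of the class; for further cases it may hold less often.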